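In `O=[C:3]1[CH:8]=[C:5](c2cccc(F)c2)[CH2:4]1>>O=[C:3]=[CH:8][C:5](c1cccc(F)c1)=[CH2:4]` one bond has to break, C3-C4, and the drawing shows none forming. Of the bonds that stay, C3-C8 rises to a double bond, C5-C4 rises to a double bond and C8-C5 drops to a single bond. The reactant is a four-membered ring bearing a carbonyl group and a fluorophenyl group. The fluorophenyl group stands on C5, the carbonyl oxygen on C3, and C4 is the methylene end. On the right the ring is gone, and the chain runs from the oxygen through C3 and C8 to C5, with C4 as a terminal methylene.

As drawn, from left to right, this step is an electrocyclic ring opening of a cyclobutenone to a vinylketene.

How high does the path climb between these two ends? What kind of energy does that height refer to, and from which point is it counted? And where does the step come to rest?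

A convention comes first: read every energy as electronic energy at ωB97M-V/def2-TZVP on geometries from B3LYP-D3(BJ)/def2-SVP in the gas phase unless the sentence names something else, and every barrier as measured from the reactant at its lowest located minimum. For the bare electronic energy, the calculation finds a barrier of 27.7 kcal/mol above the reactant at its lowest located minimum, in electronic energy at ωB97M-V/def2-TZVP//B3LYP-D3(BJ)/def2-SVP in the gas phase.

Zero-point energy is the vibrational energy that a molecule retains even in its lowest vibrational state. Once that term enters, the saddle point carries a barrier of 26.0 kcal/mol above the reactant at its lowest located minimum, in electronic energy with zero-point energy at ωB97M-V/def2-TZVP//B3LYP-D3(BJ)/def2-SVP in the gas phase. Seen as a shift, going from electronic energy to electronic energy with zero-point energy at B3LYP-D3(BJ)/def2-SVP in the gas phase lowers the barrier, counted from the reactant at its lowest located minimum, by 1.7 kcal/mol. Next comes enthalpy, with a barrier of 26.0 kcal/mol above the reactant at its lowest located minimum, in enthalpy at ωB97M-V/def2-TZVP//B3LYP-D3(BJ)/def2-SVP in the gas phase. In the same form, going from electronic energy to enthalpy at B3LYP-D3(BJ)/def2-SVP in the gas phase lowers the barrier, counted from the reactant at its lowest located minimum, by 1.7 kcal/mol. Free energy in the harmonic treatment comes to a barrier of 26.1 kcal/mol above the reactant at its lowest located minimum, in free energy (harmonic, 1 atm) at ωB97M-V/def2-TZVP//B3LYP-D3(BJ)/def2-SVP in the gas phase. As a shift, going from electronic energy to free energy (harmonic, 1 atm) at B3LYP-D3(BJ)/def2-SVP in the gas phase lowers the barrier, counted from the reactant at its lowest located minimum, by 1.6 kcal/mol.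

What of the low modes? Treated after Grimme, they give a barrier of 26.1 kcal/mol above the reactant at its lowest located minimum, in free energy (low modes after Grimme, 1 atm) at ωB97M-V/def2-TZVP//B3LYP-D3(BJ)/def2-SVP in the gas phase. And the standard state? The harmonic treatment at the molar standard state gives a barrier of 26.1 kcal/mol above the reactant at its lowest located minimum, in free energy (harmonic, 1 M) at ωB97M-V/def2-TZVP//B3LYP-D3(BJ)/def2-SVP in the gas phase. With the Grimme treatment, the molar standard state gives a barrier of 26.1 kcal/mol above the reactant at its lowest located minimum, in free energy (low modes after Grimme, 1 M) at ωB97M-V/def2-TZVP//B3LYP-D3(BJ)/def2-SVP in the gas phase.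

One matter remains: where the count begins. The reactant end of the path has a minimum of its own, and that is a starting point too. Back to electronic energy, then. Taken from that starting point, the saddle point has a barrier of 27.6 kcal/mol above the minimum at the reactant end of the path, in electronic energy at ωB97M-V/def2-TZVP//B3LYP-D3(BJ)/def2-SVP in the gas phase.

Where does the step lead? The step has a 1.9 kcal/mol reaction energy between the minima at the two ends of the path, in electronic energy at ωB97M-V/def2-TZVP//B3LYP-D3(BJ)/def2-SVP in the gas phase. The path shows a 1.3 kcal/mol reaction energy between the minima at the two ends of the path, in electronic energy at B3LYP-D3(BJ)/def2-SVP in the gas phase.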